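Look at the two molecules as they are drawn before you think of any energy. The first is `C/[N+:4]([O-:7])=[CH:9]/C1CC1`. Its N4 carries a positive formal charge and a methyl group, O7 carries the negative charge, and C9 bears one hydrogen and a cyclopropyl ring. The second is `CC(=O)[C:2]#[CH:5]`. Here C2 holds an acetyl group, and C5 is the end of the triple bond, with a hydrogen as its sole substituent.

What has to happen to reach `CC(=O)[C:2]1=[CH:5][C@@H:9](C2CC2)[N:4](C)[O:7]1`? Two bonds form: C9-C5 is a new bond between carbon atoms, and O7-C2 closes the ring at the oxygen end. C9-N4 drops to a single bond, and C5-C2 goes from triple to double in the drawing. The product ring as drawn has five members, with the acetyl group on the carbon next to oxygen and the cyclopropyl group on the carbon next to nitrogen. At the saddle point the reacting atoms form a ring of five atoms as well.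

Now you need a convention for the energies. Here it is: the level is B3LYP-D3(BJ)/def2-SVP in the gas phase and the energies are given in electronic energy, unless something else is named; a barrier is counted from the separated molecules. The saddle point and the minima on both sides were optimised at that level, and each of the other two levels is a single point on those structures.

What is open? How high is the barrier, and by how much does that number differ when you ask another level for it? Take the shifts before the barriers themselves. For the level that shares its functional name with the geometry's own, you find that in electronic energy in the gas phase, the change from B3LYP-D3(BJ)/def2-SVP to B3LYP/6-31G(d)//B3LYP-D3(BJ)/def2-SVP raises the barrier, counted from the separated molecules, by 6.8 kcal/mol (this shift includes the effect of dropping the dispersion correction). And for the remaining level? There, in electronic energy in the gas phase, the change from B3LYP-D3(BJ)/def2-SVP to M06-2X/6-31G(d)//B3LYP-D3(BJ)/def2-SVP raises the barrier, counted from the separated molecules, by 2.4 kcal/mol.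

With the shifts in hand, you can set the barriers of this one step side by side, in the same order of levels: with the saddle point and the minima on both sides kept as optimised at B3LYP-D3(BJ)/def2-SVP, the barrier in electronic energy above the separated molecules in the gas phase comes to 2.9 kcal/mol at B3LYP-D3(BJ)/def2-SVP, 9.7 kcal/mol at B3LYP/6-31G(d) and 5.3 kcal/mol at M06-2X/6-31G(d).

How does the other side of the step compare in energy with the starting pair? You can ask each level in turn. The geometry's own level yields a reaction energy of -53.5 kcal/mol in electronic energy between the separate, relaxed molecules of the two sides at B3LYP-D3(BJ)/def2-SVP in the gas phase. The second level returns a reaction energy of -47.0 kcal/mol in electronic energy between the separate, relaxed molecules of the two sides at B3LYP/6-31G(d)//B3LYP-D3(BJ)/def2-SVP in the gas phase. From the third level comes a reaction energy of -59.7 kcal/mol in electronic energy between the separate, relaxed molecules of the two sides at M06-2X/6-31G(d)//B3LYP-D3(BJ)/def2-SVP in the gas phase. Outside that comparison, for steps of this kind the more reliable ωB97M-V/def2-TZVP puts the reaction energy about 5 kcal/mol higher than M06-2X/6-31G(d) does, which would make it about -55 kcal/mol for this step. ωB97M-V/def2-TZVP also gives this step a barrier of 8.8 kcal/mol.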